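Notes on this one, for later. Start with the drawing: `o1[cH:2][cH:5][cH:8][cH:7]1.O=[N+]([O-])[CH:3]=[CH2:1]>>O=[N+]([O-])[C@@H:3]1[C@H:7]2O[C@H:2]([CH:5]=[CH:8]2)[CH2:1]1`. In the five-membered ring of `[cH:8]1[cH:5][cH:2]o[cH:7]1`, C2 and C7 each sit directly next to the ring oxygen, and C5 and C8 are the two inner carbons. On `[CH2:1]=[CH:3][N+](=O)[O-]` the nitro group sits on C3, and C1 is a plain methylene end with only hydrogens on it. As drawn, from left to right, this step is a Diels-Alder reaction.

Reading across the arrow, two bonds form: C2-C1 and C7-C3. C5-C8 rises to a double bond. C2-C5 drops to a single bond, C8-C7 drops to a single bond, and C1-C3 drops to a single bond. In `O=[N+]([O-])[C@H:3]1[CH2:1][C@H:2]2[CH:5]=[CH:8][C@@H:7]1O2` the ring oxygen bridges C2 and C7, and the nitro group stays on C3. At the saddle point the reacting atoms form a ring of six atoms, and the arrangement is endo, with nitro as the reference group.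

That saddle point and the minima on both sides were optimised at B3LYP-D3(BJ)/def2-SVP; every other level in these notes is a single point on those geometries. What stays open: how high is the barrier at the level that found the geometries, what does the reaction energy come to there, and how far do the barriers at the other two levels sit from it?

The setting, unless another is named: electronic energy, B3LYP-D3(BJ)/def2-SVP, the gas phase, with a barrier measured from the separated molecules. For the climb to the saddle point, the calculation gives a barrier that comes to 11.0 kcal/mol in electronic energy above the separated molecules at B3LYP-D3(BJ)/def2-SVP in the gas phase. For the step as a whole, the same structures yield a reaction energy of -12.5 kcal/mol in electronic energy between the separate, relaxed molecules of the two sides at B3LYP-D3(BJ)/def2-SVP in the gas phase.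

Now the single points, one level after the other. The saddle point carries a barrier that comes to 17.2 kcal/mol in electronic energy above the separated molecules at B3LYP/6-31G(d)//B3LYP-D3(BJ)/def2-SVP in the gas phase. For the step as a whole, this one returns a reaction energy of -7.4 kcal/mol in electronic energy between the separate, relaxed molecules of the two sides at B3LYP/6-31G(d)//B3LYP-D3(BJ)/def2-SVP in the gas phase. With B3LYP-D3(BJ)/def2-SVP as the reference, B3LYP/6-31G(d)//B3LYP-D3(BJ)/def2-SVP gives a barrier, counted from the separated molecules, that is 6.2 kcal/mol higher, in electronic energy in the gas phase.

On to the last level. The same saddle point now carries a barrier that comes to 16.6 kcal/mol in electronic energy above the separated molecules at ωB97X-D/def2-TZVP//B3LYP-D3(BJ)/def2-SVP in the gas phase. For the step as a whole, this one comes with a reaction energy of -14.0 kcal/mol in electronic energy between the separate, relaxed molecules of the two sides at ωB97X-D/def2-TZVP//B3LYP-D3(BJ)/def2-SVP in the gas phase. With B3LYP-D3(BJ)/def2-SVP as the reference, ωB97X-D/def2-TZVP//B3LYP-D3(BJ)/def2-SVP gives a barrier, counted from the separated molecules, that is 5.6 kcal/mol higher, in electronic energy in the gas phase.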